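`CC(C)/[CH:5]=[CH:2]/[CH2:7][N:4]=[N+:6]=[N-:3]`

Note to self, reading the drawing: C5 carries an isopropyl group and one hydrogen, C2 carries one hydrogen, C7 is a methylene carbon, and the azide hangs on C7 through N4: `CC(C)/[CH:5]=[CH:2]/[CH2:7][N:4]=[N+:6]=[N-:3]>>CC(C)[C@@H:5]([CH:2]=[CH2:7])[N:3]=[N+:6]=[N-:4]`. As drawn, from left to right, this step is a [3,3]-sigmatropic shift of an allylic azide (Winstein rearrangement).

Reactant layout: C5 and C2 share the double bond, drawn trans, and a single bond joins C2 to C7. The three carbons C5, C2 and C7 make up the allyl unit. The nitrogen chain runs N4, N6, N3, drawn with two double bonds. N6 stands in the middle with a formal plus charge, N3 stands at the free end with a formal minus charge, and N4 has no formal charge.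

Now the changes between labelled atoms. Reactant and product are isomers, and the isopropyl group keeps its own bonds as drawn. One bond forms at each end of the story, or rather one forms and one breaks: N3-C5 forms and N4-C7 breaks. Inside the allyl unit, C7-C2 rises to a double bond and C2-C5 drops to a single bond. N6-N3 and N4-N6 are drawn double on both sides of the arrow. The formal minus charge is drawn on N4 in the product, and N3 has none there.

New in the product: C5 bears the azide through N3, next to its isopropyl group and hydrogen, and also a vinyl group made of C2 and C7. That makes four different groups on C5, drawn with one defined configuration. C7 is now a methylene end with no nitrogen on it.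

Barriers from the reactant at its lowest located minimum, in electronic energy, in the gas phase, on geometries optimised at B3LYP-D3(BJ)/def2-SVP. This step's barrier reads 26.6 kcal/mol at B3LYP/def2-SVP and 23.9 kcal/mol at B3LYP-D3(BJ)/def2-SVP, a move by -2.7 kcal/mol. Of its class 46 steps are computed alike: for them that move has a median of -2.7 kcal/mol, and eight of ten lie between -2.9 kcal/mol and -2.3 kcal/mol: this step lies inside that span. Add the class's median to a barrier at B3LYP/def2-SVP: in eight of ten or more of these steps the sum lay within 0.4 kcal/mol of the barrier at B3LYP-D3(BJ)/def2-SVP; on a next step of the class allow for as much. For this step the sum is 23.9 kcal/mol and the barrier at B3LYP-D3(BJ)/def2-SVP 23.9 kcal/mol: 0.0 kcal/mol apart, within the allowance; without the median added the miss is 2.7 kcal/mol; this step is one of the 46 steps counted.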